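`C=CC[N:7]=[N+:9]=[N-:5].Brc1ccc([C:1]#[CH:2])cc1`

Notes to self. Keep the ring of five atoms at the transition state in view: N7, N9 and N5 from the azide chain, C1 and C2 from the carbon-carbon triple bond. The step as drawn:

`C=CC[N:7]=[N+:9]=[N-:5].Brc1ccc([C:1]#[CH:2])cc1>>C=CC[n:7]1[n:9][n:5][c:1](-c2ccc(Br)cc2)[cH:2]1`

As drawn, from left to right, this step is a 1,3-dipolar cycloaddition of an azide to an alkyne.

Reading the drawing: N7 carries the allyl group, C1 carries the bromophenyl ring, and C2 carries its hydrogen. N7-C2 and N5-C1 are the two new bonds, so the azide chain and the alkyne close into a triazole ring. The allyl double bond stands outside this ring and is unchanged in the product.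

Now the thing I keep getting sloppy about: what do I mean when I write "the barrier" of this one saddle point? How high is it? Counted from where? How far does the number move with the starting point, with the method and basis set, and with a continuum medium around the molecules?

First, the convention for these notes: unless something else is named, an energy here is an electronic energy at ωB97M-V/def2-TZVP on geometries from B3LYP-D3(BJ)/def2-SVP in the gas phase and a barrier is counted from the separated molecules. On that footing, the calculation gives a barrier that comes to 19.9 kcal/mol above the separated molecules, in electronic energy at ωB97M-V/def2-TZVP//B3LYP-D3(BJ)/def2-SVP in the gas phase.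

The two partners also form a complex at the reactant end of the path, and that minimum is a starting point of its own. From there, the same saddle point has a barrier that comes to 23.5 kcal/mol above the complex of the two partners, in electronic energy at ωB97M-V/def2-TZVP//B3LYP-D3(BJ)/def2-SVP in the gas phase.

How far apart do the two zeros lie? Counted from the complex of the two partners the barrier in electronic energy at B3LYP-D3(BJ)/def2-SVP in the gas phase is 5.5 kcal/mol higher than counted from the separated molecules. The depth of the complex is no sharp number here: in a double-zeta basis close partners borrow each other's basis functions, and that lowers both the complex and the transition state by a few kcal/mol against the separated molecules.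

Next question: what becomes of the count when the geometries stay put and only the energy evaluation changes? Side by side, on the geometries optimised at B3LYP-D3(BJ)/def2-SVP, the saddle point's and those of the minima on both sides, the barrier in electronic energy above the separated molecules in the gas phase comes to 14.0 kcal/mol at B3LYP-D3(BJ)/def2-SVP, 13.3 kcal/mol at B3LYP-D3(BJ)/6-31G(d), 18.3 kcal/mol at B3LYP-D3(BJ)/def2-TZVP and 19.9 kcal/mol at ωB97M-V/def2-TZVP.

Each one against the level of the geometries, starting with the other double-zeta entry: set against B3LYP-D3(BJ)/def2-SVP, B3LYP-D3(BJ)/6-31G(d)//B3LYP-D3(BJ)/def2-SVP moves the barrier, counted from the separated molecules, by 0.7 kcal/mol: the two values count as about the same; both barriers are in electronic energy in the gas phase. Then the triple-zeta entry with the same functional: set against B3LYP-D3(BJ)/def2-SVP, B3LYP-D3(BJ)/def2-TZVP//B3LYP-D3(BJ)/def2-SVP raises the barrier, counted from the separated molecules, by 4.3 kcal/mol; both barriers are in electronic energy in the gas phase.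

Solvent shifts last, four of them: two media, two continuum models each. The polar medium comes up here: going from the gas phase to a conductor-like polarizable continuum model of acetonitrile at B3LYP-D3(BJ)/def2-SVP, in electronic energy, raises the barrier, counted from the separated molecules, by 1.6 kcal/mol. Its second model goes next: going from the gas phase to the SMD (solvation model based on density) continuum model of acetonitrile at B3LYP-D3(BJ)/def2-SVP, in electronic energy, moves the barrier, counted from the separated molecules, by 0.2 kcal/mol: the two values count as about the same. Now the other medium: going from the gas phase to a conductor-like polarizable continuum model of toluene at B3LYP-D3(BJ)/def2-SVP, in electronic energy, moves the barrier, counted from the separated molecules, by 1.0 kcal/mol: the two values count as about the same. Its second model closes the set: going from the gas phase to the SMD (solvation model based on density) continuum model of toluene at B3LYP-D3(BJ)/def2-SVP, in electronic energy, moves the barrier, counted from the separated molecules, by 0.5 kcal/mol: the two values count as about the same.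

And where does the step lead, once N7-C2 and N5-C1 stand in the finished ring?

The step has a reaction energy that comes to -72.4 kcal/mol between the minima at the two ends of the path, in electronic energy at ωB97M-V/def2-TZVP//B3LYP-D3(BJ)/def2-SVP in the gas phase.

It also has a reaction energy that comes to -70.6 kcal/mol between the minima at the two ends of the path, in electronic energy at B3LYP-D3(BJ)/def2-SVP in the gas phase.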